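`[H]/[N:4]=[C:8](\C)N.C[CH2:1][NH:7]O`

A methyl group and an amino group sit on C8, which is doubly bonded to N4; a methyl group sits on C1, next to N7, which carries a hydroxyl group: `[H]/[N:4]=[C:8](\C)N.C[CH2:1][NH:7]O>>C[CH:8](N)[NH2:4].C/[CH:1]=[N:7]\O`. A carbon-hydrogen bond forms, a hydrogen-nitrogen bond forms, a carbon-hydrogen bond breaks, a hydrogen-nitrogen bond breaks, a carbon-nitrogen single bond becomes a double bond and a carbon-nitrogen double bond becomes a single bond: this pattern the step shares with the other members of its class, steps that start from two molecules, all from a public data set, all recomputed alike. The sorting looks at the changing bonds and at which of them share an atom, at nothing beyond in the molecules; the members hold up to 9 non-hydrogen atoms.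

What are the two molecules? The first, `[H]/[N:4]=[C:8](\C)N`, is an amidine, and N4 bears one hydrogen. The second, `C[CH2:1][NH:7]O`, is a hydroxylamine with an ethyl group on its nitrogen: C1 is the methylene carbon of that ethyl group, with H1 as one of its two hydrogens, and H7 is the hydrogen on N7.

Which bonds change between which atoms? Two hydrogens pass from the hydroxylamine to the amidine. H1 passes from C1 to C8: C1-H1 breaks and C8-H1 forms. H7 passes from N7 to N4: H7-N7 breaks and N4-H7 forms. In the same step C1-N7 rises to a double bond and C8-N4 drops to a single bond. At the saddle point the reacting atoms form a ring of six atoms.

What is new in the products? The diamine `C[CH:8](N)[NH2:4]` has a saturated C8 bearing the former H1 beside its two amino groups, and N4 is now an amino nitrogen bearing the former H7. The oxime `C/[CH:1]=[N:7]\O` has the new double bond between C1 and N7, with one hydrogen on C1 and none on N7.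

Electronic energies in the gas phase, barriers from the separated molecules; both levels on geometries from B3LYP-D3(BJ)/def2-SVP. The barrier of this step: 41.5 kcal/mol at M06-2X/def2-TZVP; 42.1 kcal/mol at ωB97M-V/def2-TZVP; the move, +0.6 kcal/mol. The 33 steps of its class computed alike show +0.9 kcal/mol in the median for that change, eight of ten between -0.1 kcal/mol and +1.4 kcal/mol: this step lies inside that span. The class's median move, +0.9 kcal/mol, is smaller than the allowance, so it is the allowance that counts; for a next step computed alike expect the barrier at ωB97M-V/def2-TZVP within 1.0 kcal/mol of its barrier at M06-2X/def2-TZVP plus the class's median: eight of ten or more of the counted steps lay inside. If nothing is added, this step's barrier at M06-2X/def2-TZVP is 0.6 kcal/mol off the one at ωB97M-V/def2-TZVP; the sum with the median, 42.4 kcal/mol, is 0.3 kcal/mol off, within the allowance. The 33 steps counted include this step.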